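The drawing `CCC(=O)[N-:3][N+:6](C)=[CH2:8].C[C:5]#[C:7]C=O>>CCC(=O)[N:3]1[N:6](C)[CH2:8][C:7](C=O)=[C:5]1C` tells a synthetic chemist most of what to look at. On the left, N3 carries the formal negative charge and a propanoyl group. Its neighbour N6 carries the formal positive charge and a methyl group, and it is double-bonded to C8, a methylene end. The other molecule is a short alkyne: C5 bears a methyl group and C7 bears an aldehyde group.

Two bonds form, C8-C7 and N3-C5. C8-N6 drops to a single bond, and C7-C5, drawn triple on the left, is drawn double on the right. The drawn product holds a five-membered ring. Every group stays where it was: the propanoyl group on N3, the methyl group on N6, the methyl group on C5 and the aldehyde group on C7.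

The step drawn here, read from left to right, is a 1,3-dipolar cycloaddition of an azomethine imine to an alkyne.

The saddle point and the minima on both sides were optimised at B3LYP-D3(BJ)/def2-SVP, and every other level here is a single point on those structures. What does it cost these two molecules to reach the saddle point? And how far does that number differ at M06-2X/def2-TZVP and at ωB97X-D/def2-TZVP?

For the energies in this text, unless something else is named, barriers are counted from the separated molecules and given in electronic energy, in the gas phase, at B3LYP-D3(BJ)/def2-SVP. Take the shifts first. From B3LYP-D3(BJ)/def2-SVP to M06-2X/def2-TZVP//B3LYP-D3(BJ)/def2-SVP the barrier, counted from the separated molecules, rises by 6.5 kcal/mol; both barriers are in electronic energy in the gas phase. For the second single-point level, from B3LYP-D3(BJ)/def2-SVP to ωB97X-D/def2-TZVP//B3LYP-D3(BJ)/def2-SVP the barrier, counted from the separated molecules, rises by 6.9 kcal/mol; both barriers are in electronic energy in the gas phase.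

Now for the barriers themselves: keeping the structures of the saddle point and of the minima on both sides as B3LYP-D3(BJ)/def2-SVP gave them, the barrier in electronic energy above the separated molecules in the gas phase is 3.8 kcal/mol at B3LYP-D3(BJ)/def2-SVP, 10.3 kcal/mol at M06-2X/def2-TZVP and 10.7 kcal/mol at ωB97X-D/def2-TZVP.

Then there is the whole change, from the two starting molecules to the ring product. The optimised minima come with a reaction energy that comes to -70.3 kcal/mol between the separate, relaxed molecules of the two sides, in electronic energy at B3LYP-D3(BJ)/def2-SVP in the gas phase. The first single-point level gives a reaction energy that comes to -64.5 kcal/mol between the separate, relaxed molecules of the two sides, in electronic energy at M06-2X/def2-TZVP//B3LYP-D3(BJ)/def2-SVP in the gas phase. The second gives a reaction energy that comes to -67.4 kcal/mol between the separate, relaxed molecules of the two sides, in electronic energy at ωB97X-D/def2-TZVP//B3LYP-D3(BJ)/def2-SVP in the gas phase.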